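Each molecule you sent me has a pair of aromatic rings joined by one single bond, and you asked what it takes to turn that pair past each other. Start with case A, `CCNC(=O)c1c[c:7]2c([nH]1)c(=O)n(C)c[c:3]2-[c:11]1[cH:1]c(S(=O)(=O)CC)c[cH:2][c:6]1-[c:4]1[c:9]([CH3:5])ccc[cH:10]1`. In it a benzene ring bearing an ethylsulfonyl group is bonded through C6-C4 to a second benzene ring, and C11 of the first ring is bonded to C3 of a pyridone fused to a pyrrole, whose far end carries an ethyl amide. Then take case B, `CN1CCC(c2[nH][c:14](-[c:17]3ccc(F)c[cH:13]3)[c:18](-[c:19]3[cH:15]cnc[c:16]3[CH3:23])[cH:22]2)CC1`. Here a pyridine ring is bonded through C19-C18 to a pyrrole, C14 of the pyrrole is bonded to C17 of a fluorophenyl ring, and the other flank of the pyrrole carries a piperidine ring with a methyl group on its nitrogen.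

The source of both geometries and energies is the neural network potential OrbMol v2. Those geometries give us a path to read. In each the step is the passage of two joined aromatic rings through one plane. What is alike at the moving part is the set of neighbours: each axis has a methyl group on one ring, an aryl group on the other ring, and hydrogens on the remaining edges. What differs there is the ring pair, with case A joining benzene to benzene and case B joining pyridine to pyrrole. These molecules differ in more than the groups beside the axis. Keep that in mind when comparing figures: the sulfonyl group of case A lies opposite C6 on its ring, the pyridine nitrogen of case B lies opposite C19 on its ring, and the amide and the piperidine ring sit away from the axis.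

Now read case A edge by edge. Next to the axis of case A, C11 bears an aryl ring, C2 bears a hydrogen, C9 bears a methyl group and C10 bears a hydrogen. At the saddle point C11 of case A faces C10 and C2 faces C9. The twist about C6-C4 of case A goes from about 70° before the turn to 2° in the transition state and to about 60° after the turn; the torsion angle C11-C6-C4-C9 of case A is 177° in the transition structure. Take the aryl edge first. Where C11 of case A passes C10, the nearest approach is C3···H10 at 2.09 Å. Now the methyl edge. Where C2 of case A passes C9, the nearest approach is H2···H5 at 1.88 Å. The frame answers in its bonds and angles. Before the turn C6-C4 of case A is 1.49 Å, at the transition state 1.51 Å, after the turn 1.49 Å, and the angle C6-C4-C9 of case A is 121° before the turn, 125° at the transition state and 121° after the turn. A turn about C3-C11 of case A comes with the motion. Next come the energies. Values are gas-phase electronic energy, measured from the starting minimum. On that scale the path holds a climb of 18.2 kcal/mol to the saddle point for case A. One starting conformer of each molecule was followed. The end minus the start of case A comes to 0.5 kcal/mol, and the two count as level. The potential aims to copy ωB97M-V with def2-TZVPD.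

Case B reads the same way. Next to the axis of case B, C15 bears a hydrogen, C16 bears a methyl group, C22 bears a hydrogen and C14 bears an aryl ring. Going through the plane brings C16 of case B past C22 and C15 past C14. The twist about C19-C18 of case B goes from about 55° before the turn to 0° in the transition state and to about 55° after the turn; at the saddle point the torsion angle C16-C19-C18-C14 of case B comes to 180°. This time begin with the methyl edge. Where C16 of case B passes C22, the nearest approach is H23···H22 at 2.10 Å. Turn then to the aryl edge. On the edge where C15 of case B faces C14, the closest contact at the saddle point is H15···C17 at 2.30 Å. The angle C16-C19-C18 of case B is 122° before the turn, 124° at the saddle point and 122° after the turn, and C14-C17 of case B turns as well on the way. The energy profile here gives a climb of 6.3 kcal/mol to the saddle point for case B. Each molecule has one located saddle point here, and others may exist. The end of case B lies at 0.2 kcal/mol against the start, which counts as level. Which of the two pays more for the passage? The barrier of case A is 11.9 kcal/mol higher than that of case B.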